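In `CO[C:2]([CH:1]=[CH2:5])=[CH2:7].O=[N+]([O-])[C:3]1=[CH:9]CCC1>>CO[C:2]1=[CH:1][CH2:5][C@H:9]2CCC[C@@:3]2([N+](=O)[O-])[CH2:7]1` two bonds have to be made, C5-C9 and C7-C3, and no bond breaks outright. C5-C1, C2-C7 and C9-C3 each drop to a single bond, and C1-C2 rises to a double bond. The methoxy group stands on C2 and the nitro group on C3, and C3 and C9 are neighbours in a ring of five carbons. In the product both of them also belong to a new ring of six atoms, which holds C1, C2, C7, C3, C9 and C5. The step drawn here, read from left to right, is a Diels-Alder reaction. The ring that holds the reacting double bond sits under the diene's two inner atoms, and the group on that ring's reacting carbon points away from them.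

The saddle point of this step and the minima on both sides were optimised at B3LYP-D3(BJ)/def2-SVP, and each further level is a single point on those geometries. What barrier does the geometry's own level give? What do the other levels give on the same structures, and how far does each number lie from the first? And what reaction energy stands beside each barrier?

To begin with the energies, here the level is B3LYP-D3(BJ)/def2-SVP in the gas phase, energies are told in electronic energy and a barrier is measured from the separated molecules, save where something else is named. The calculation finds a barrier of 13.3 kcal/mol in electronic energy above the separated molecules at B3LYP-D3(BJ)/def2-SVP in the gas phase for this step. Between its two sides stands a -47.4 kcal/mol reaction energy in electronic energy between the separate, relaxed molecules of the two sides at B3LYP-D3(BJ)/def2-SVP in the gas phase.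

The next single point keeps the functional and changes the basis set. It yields a barrier of 18.0 kcal/mol in electronic energy above the separated molecules at B3LYP-D3(BJ)/def2-TZVP//B3LYP-D3(BJ)/def2-SVP in the gas phase. As for the shift, in electronic energy in the gas phase, the change from B3LYP-D3(BJ)/def2-SVP to B3LYP-D3(BJ)/def2-TZVP//B3LYP-D3(BJ)/def2-SVP raises the barrier, counted from the separated molecules, by 4.7 kcal/mol. The same single point carries a -38.2 kcal/mol reaction energy in electronic energy between the separate, relaxed molecules of the two sides at B3LYP-D3(BJ)/def2-TZVP//B3LYP-D3(BJ)/def2-SVP in the gas phase.

The last single point changes the functional and the basis set alike. Here the step has a barrier of 16.1 kcal/mol in electronic energy above the separated molecules at M06-2X/6-31G(d)//B3LYP-D3(BJ)/def2-SVP in the gas phase. Set beside the geometry's own level, in electronic energy in the gas phase, the change from B3LYP-D3(BJ)/def2-SVP to M06-2X/6-31G(d)//B3LYP-D3(BJ)/def2-SVP raises the barrier, counted from the separated molecules, by 2.8 kcal/mol. For the two sides of the step, the same single point gives a -52.4 kcal/mol reaction energy in electronic energy between the separate, relaxed molecules of the two sides at M06-2X/6-31G(d)//B3LYP-D3(BJ)/def2-SVP in the gas phase. Outside that comparison, ωB97M-V/def2-TZVP, which benchmarks usually find more accurate, gives this step a barrier of 21.1 kcal/mol and a reaction energy of -48.3 kcal/mol on the same geometries.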